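Student: In `C[C:2](=[O:5])[NH:1][N:6](O)[CH3:4]>>O[N:6]=[CH2:4].[H]/[N:1]=[C:2](/C)[OH:5]`, which has come furthest at the transition state: the bond between the two nitrogen atoms, the bond from the methyl carbon to its hydrogen, or the new bond from the carbonyl oxygen to that hydrogen?

Tutor: The reactant `C[C:2](=[O:5])[NH:1][N:6](O)[CH3:4]` is an acetyl hydrazide whose outer nitrogen holds a hydroxyl group and a methyl group. The products are `O[N:6]=[CH2:4]`, an oxime, and `[H]/[N:1]=[C:2](/C)[OH:5]`, an imidic acid. As drawn, O5-H4 forms, while C4-H4 and N6-N1 break, and the reacting atoms form a ring of six at the transition state. For the two fragments, the product end of the path is one complex in which the product molecules lie side by side.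

Bond by bond, the Wiberg order (IAO basis, at B3LYP-D3(BJ)/def2-SVP) at the reactant end of the path, then at the transition state, then at the product end: O5-H4 0.00, 0.25, 0.76; C4-H4 0.95, 0.63, 0.00; N6-N1 1.04, 0.35, 0.01; C4-N6 1.00, 1.26, 1.89; N1-C2 1.13, 1.45, 1.77; C2-O5 1.75, 1.41, 1.12.

N6-N1 joins the amide nitrogen to the nitrogen with the hydroxyl group, and O5-H4 joins the carbonyl oxygen to a methyl hydrogen; at the transition state N6-N1, which breaks, has gone through 66% of its change in bond order, the most among the bonds that form or break, and O5-H4, which forms, through 33%, the least. Over the bonds that form or break (O5-H4, C4-H4 and N6-N1), and not over those that only change their order, the synchronicity at the transition state comes to 0.75; at 1 all of them would have gone through the same share of their change in bond order.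

Again reactant end, transition state, product end of the path: the named atoms' IAO charges, at B3LYP-D3(BJ)/def2-SVP, in e: H4 0.11, 0.22, 0.34; C4 -0.27, -0.30, -0.15; N6 -0.01, 0.01, -0.08; N1 -0.26, -0.46, -0.54; C2 0.43, 0.39, 0.38; O5 -0.47, -0.47, -0.48.

N1 is the amide nitrogen, placed between the carbonyl carbon C2 and the hydroxylated nitrogen N6, and among the named atoms N1 has become more negative by 0.20 e on the way to the transition state, more than any other. H4 is the hydrogen of the methyl group on N6, the one that ends on the oxygen of the acetyl group, and among the named atoms H4 has become more positive by 0.11 e on the way to the transition state, more than any other. The Wiberg orders of an atom's own changing bonds, summed at the reactant end of the path, then at the transition state, then at the product end: N1 (N6-N1 and N1-C2): 2.17, 1.80, 1.78, with a value at the transition state that is neither its lowest nor its highest by as much as 0.10; H4 (O5-H4 and C4-H4): 0.95, 0.88, 0.76, with a value at the transition state that is neither its lowest nor its highest by as much as 0.10.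

For the passage of H4 from the methyl carbon to the carbonyl oxygen and the parting of the two nitrogen atoms, the calculation finds a barrier in electronic energy above the minimum at the reactant end of the path at ωB97M-V/def2-TZVP//B3LYP-D3(BJ)/def2-SVP in the gas phase that comes to 52.6 kcal/mol.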